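The bonds that have to be broken and rebuilt carry their atom labels in `c1ccc([C@H:1]2[CH:6]=[C:8](c3ccco3)[CH2:5][N:9]=[N:3]2)cc1>>c1ccc(/[CH:1]=[CH:6]\[C:8](c2ccco2)=[CH2:5])cc1.[N:9]#[N:3]`. The step drawn here, read from left to right, is a retro-Diels-Alder loss of dinitrogen from a 3,6-dihydropyridazine to a diene. Two bonds break, C5-N9 and C1-N3, and between them they hold the nitrogen pair N3 and N9 on the carbon skeleton. The reactant is a six-membered ring of four carbons and two adjacent nitrogens, read round as C1, C6, C8, C5, N9 and N3. C1 is a stereocentre that bears a hydrogen and a phenyl group and is bonded to N3. C6 bears one hydrogen and is joined by a double bond to C8. C8 carries no hydrogen; its substituent is a furyl group, attached through the furan carbon next to the furan oxygen. C5 is a methylene carbon, bonded to C8 and to N9. N3 and N9 are joined by a double bond and carry no substituent. Four further bonds change their order, all between atoms already bonded in the reactant, so no new connection between atoms is made. N3-N9 rises to a triple bond, and the two nitrogens separate from the skeleton as dinitrogen. In the carbon chain, C8-C6 drops to a single bond, while C5-C8 and C6-C1 each rise to a double bond. Neither the phenyl ring nor the furan ring has a bond that changes, and the hydrogens stay on their carbons. The six-membered ring is gone in the open-chain product `[CH2:5]=[C:8](/[CH:6]=[CH:1]\c1ccccc1)c1ccco1`: C5 is now a terminal methylene carbon, C8 bears the furyl group between two carbon neighbours, and C1 has lost its stereocentre and stands in a double bond drawn with the phenyl group cis to C8. Counted from the reactant at its lowest located minimum; in this class one molecule passes through the saddle point; all at B3LYP-D3(BJ)/def2-SVP, geometries and harmonic frequencies too, as an ideal gas at 298.15 K and 1 atm. Added here are the changes in zero-point energy and thermal enthalpy and the entropy term, which is minus the temperature times the change in entropy. In electronic energy 9.7 kcal/mol, in free energy 8.7 kcal/mol: this reaction's correction comes to -1.0 kcal/mol. 337 reactions of the class are counted: their median correction is -1.9 kcal/mol, and four of five run from -2.3 kcal/mol to -1.3 kcal/mol; here it lies over that range. A margin of 0.6 kcal/mol around the electronic barrier less 1.9 kcal/mol took in at least four in five of these reactions: keep it for a further reaction. 9.7 kcal/mol less 1.9 kcal/mol leaves 7.8 kcal/mol; computed: 8.7 kcal/mol; the gap, 0.9 kcal/mol, lies outside the margin.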